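`FC(F)(F)[C:4]([CH:2]=[C:6]=[O:8])=[O:5].FC(F)(F)[C:3]#[CH:1]`

Start with the groups on the drawing: a trifluoromethyl group sits on C4, the ketone carbon of `O=C=CC(=O)C(F)(F)F`, and a second trifluoromethyl group sits on C3, the inner alkyne carbon of `C#CC(F)(F)F`. The step as drawn: `FC(F)(F)[C:4]([CH:2]=[C:6]=[O:8])=[O:5].FC(F)(F)[C:3]#[CH:1]>>FC(F)(F)[c:4]1[cH:2][c:6](=[O:8])[cH:1][c:3](C(F)(F)F)[o:5]1`. The step drawn here, read from left to right, is a [4+2] cycloaddition of an alpha-oxoketene with an alkyne to a 4H-pyran-4-one.

In the alpha-oxoketene, C4 carries O5 as its ketone oxygen and is joined to C2, a carbon with one hydrogen. C2 is double-bonded to C6, the ketene carbon, which holds O8. The atoms O5, C4, C2 and C6 make up the four-atom chain that takes up the alkyne. In the alkyne, C1 is the open end, carrying one hydrogen and triple-bonded to C3. Two bonds form: O5-C3 joins the ketone oxygen to the alkyne carbon bearing the trifluoromethyl group, and C6-C1 joins the ketene carbon to the alkyne carbon bearing the hydrogen. Inside the old chain, C4-C2 rises to a double bond, O5-C4 drops to a single bond, and C2-C6 drops to a single bond. C3-C1, triple in the alkyne, is a double bond in the product. The product ring has six atoms, read round as O5, C4, C2, C6, C1, C3. O5 is the ring oxygen, between the two carbons with trifluoromethyl groups, and C6 is the carbonyl carbon, flanked by the two carbons with hydrogens.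

Barriers are heights above the separated molecules; one level serves throughout, B3LYP-D3(BJ)/def2-SVP, and the energies are electronic; a solvent model enters by single points alone, on the geometries optimised in the gas phase. The barrier of this step is 14.8 kcal/mol in the gas phase, 17.1 kcal/mol in a conductor-like polarizable continuum model of acetonitrile; the shift with the change of medium is +2.3 kcal/mol. Across the 277 steps counted in this class, the shifts centre on a median of +2.6 kcal/mol, with eight of ten inside +1.4 kcal/mol to +3.3 kcal/mol; this step is one of the counted; it lies within that span. Where a further step of this class comes in, the estimate of the barrier in the conductor-like model of acetonitrile is the value in the gas phase plus 2.6 kcal/mol, the margin being 1.2 kcal/mol, the farthest that the span runs from its median; the margin takes up the spread of the shift: how near a continuum model comes to a real solvent is another matter. Taking this step as the case, 14.8 kcal/mol plus 2.6 kcal/mol is 17.4 kcal/mol, while the conductor-like model of acetonitrile gives 17.1 kcal/mol; the gap, 0.3 kcal/mol, lies inside the margin; with nothing added the gap would be 2.3 kcal/mol. This step's gas-phase barrier is better taken from ωB97M-V/def2-TZVP, which on the same geometries gives 22.8 kcal/mol.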